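A trimethylsilyl group and a furan ring share one carbonyl carbon in this molecule, and the reaction as drawn is `C[Si:8](C)(C)[C:9](c1ccoc1)=[O:2]>>C[Si:8](C)(C)[O:2][C:9]c1ccoc1`. As drawn, from left to right, this step is a 1,2-shift of silicon from carbon to oxygen in an acylsilane.

As a bench chemist, I start with the reactant, `C[Si:8](C)(C)[C:9](c1ccoc1)=[O:2]`. C9 is the carbonyl carbon, and it carries three partners: O2 through a double bond, Si8 through a single bond, and a carbon of the furan ring through a single bond. That ring has five atoms, four carbons and one oxygen, and the ring carbon bonded to C9 is not a direct neighbour of the ring oxygen. Si8 carries three methyl groups besides C9. O2 has C9 as its one partner, and it has no bond to silicon yet.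

One molecule goes in and one comes out, with the same atoms, and neither side is drawn with a formal charge. The furan ring and the three methyl groups are drawn the same on both sides, so the change sits among Si8, C9 and O2. Si8-C9 breaks. Si8-O2 forms. C9-O2 drops to a single bond.

What is new in the product, `C[Si:8](C)(C)[O:2][C:9]c1ccoc1`, is the bond from silicon to oxygen: O2 now bears Si8 and C9, and Si8 keeps its three methyl groups. C9 now bears O2 and the furan ring and nothing else, with two bonds drawn and no hydrogen.

The geometries come from B3LYP-D3(BJ)/def2-SVP; the barriers, electronic energies in the gas phase, count from the reactant at its lowest located minimum. This step's barrier is 36.2 kcal/mol at B3LYP-D3(BJ)/def2-SVP and 29.5 kcal/mol at ωB97M-V/def2-TZVP: it moves by -6.7 kcal/mol. In its class, 41 steps computed alike, the same change comes to -6.8 kcal/mol in the median and to between -7.7 kcal/mol and -6.7 kcal/mol in eight of ten: this step lies at the upper edge of that span. In eight of ten or more of these steps the class's median, added to the barrier at B3LYP-D3(BJ)/def2-SVP, gave the barrier at ωB97M-V/def2-TZVP to within 0.9 kcal/mol: on a next step of the class computed alike allow for that much. This step's own sum, 29.4 kcal/mol, misses its barrier at ωB97M-V/def2-TZVP by 0.1 kcal/mol: within the allowance; with nothing added the two barriers lie 6.7 kcal/mol apart; this step is itself among the 41 steps counted.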